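The structures of `C[N:2]([C:7]#N)/[CH:6]=[N:1]/O>>C/[N:2]=[CH:6]/[N:1](O)[C:7]#N` place a methyl group and a cyano group on N2, one hydrogen on C6 and a hydroxyl group on N1. On the right-hand side the cyano group stands on N1 beside the hydroxyl group, and N2 keeps its methyl group and its link to C6. Four atoms take part: C7 of the cyano group, the two nitrogens N1 and N2, and C6 between them. N1-C7 forms and N2-C7 breaks. As drawn, N1-C6 drops to a single bond and C6-N2 rises to a double bond. The methyl group, the hydrogen on C6 and the hydroxyl group keep their places. At the transition state the reacting atoms form a ring of four atoms.

The forecaster pictured C7 bridging N1 and N2 at once. It reasoned that this four-center shift would be costly because the linear cyano unit would have to bend its bonding toward two nitrogens. The forecaster reasoned that the lone pair on N1 would attack C7 as N2 left. One conjugated system would become another of similar conjugation, so the transition state should lie close to the middle of the path. The forecaster assumed that the making of N1-C7 and the breaking of N2-C7 would advance together, with neither leading. The path should then pass through its one transition state in a single continuous stage, with no intermediate on the way.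

Barriers are counted from the minimum at the reactant end of the path; unless something else is named they are given in electronic energy, in the gas phase, at B3LYP-D3(BJ)/def2-SVP. Bond orders are Wiberg bond orders in the IAO basis. The atoms to look at are C7 and the two nitrogens competing for it, N1 and N2: at 23% of the stretch of the path in which the bonds change the electronic energy at B3LYP-D3(BJ)/def2-SVP in the gas phase is 39.0 kcal/mol above the minimum at the reactant end of the path, with N1-C7 at 1.90 Å (bond order 0.26), N2-C7 at 1.42 Å (1.01).

Where does the transition state lie? The transition state comes at 52% of the stretch of the path in which the bonds change. The blind forecast that the transition state would be central holds: judged by how far the bond changes have come, the transition state is central. The calculation places this saddle point at a barrier of 50.0 kcal/mol in electronic energy above the minimum at the reactant end of the path at B3LYP-D3(BJ)/def2-SVP in the gas phase. Beside that figure stands a barrier of 50.9 kcal/mol in electronic energy above the minimum at the reactant end of the path at ωB97M-V/def2-TZVP//B3LYP-D3(BJ)/def2-SVP in the gas phase. The height: the blind forecast of 40.0 kcal/mol for the barrier in electronic energy above the minimum at the reactant end of the path at B3LYP-D3(BJ)/def2-SVP in the gas phase was 10.0 kcal/mol too low. Turning to the sequence of the two bonds, the blind forecast that the two bonds would change together along the path is left without a verdict here. The forecast that the path would run in one stage holds: the path has a single stage.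

Past the saddle point the eye returns to C7, N1 and N2: at 76% of the stretch of the path in which the bonds change the electronic energy at B3LYP-D3(BJ)/def2-SVP in the gas phase is 42.4 kcal/mol above the minimum at the reactant end of the path, with N1-C7 at 1.43 Å (bond order 0.98), N2-C7 at 1.94 Å (0.25). At 76% of that stretch the path is not yet at its end: the energy there lies 32.8 kcal/mol above the minimum at the product end of the path. The calculation finds a 9.6 kcal/mol reaction energy in electronic energy between the minima at the two ends of the path at B3LYP-D3(BJ)/def2-SVP in the gas phase.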